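`C[C@:2](c1ccco1)([CH2:3][CH:9]=[CH2:4])[CH:1]=[CH2:7]`

Start with the bonds that have to be made and broken, C4-C7 and C3-C2, in this reaction: `C[C@:2](c1ccco1)([CH2:3][CH:9]=[CH2:4])[CH:1]=[CH2:7]>>C/[C:2](c1ccco1)=[CH:1]/[CH2:7][CH2:4][CH:9]=[CH2:3]`. As drawn, from left to right, this step is a Cope rearrangement.

What are you looking at on the left? The reactant is an open-chain diene built around a quaternary carbon, C2. C2 carries four different groups: a methyl group, a furan ring joined through the ring carbon next to oxygen, a vinyl group made of C1 and C7, and an allyl group running from the methylene carbon C3 through C9 to the methylene end C4. C2 is a stereocentre, and the drawing gives its configuration. Read along the chain and you find six carbons in a row, C7, C1, C2, C3, C9 and C4, with a double bond at each end of the row.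

Which atoms meet? The two ends of the row: C4-C7 forms, a new carbon-carbon single bond. At the middle of the row, C3-C2 breaks. And the two double bonds? C4-C9 drops to a single bond and C9-C3 rises to a double bond; C1-C7 drops to a single bond and C2-C1 rises to a double bond. At the saddle point the reacting atoms form a ring of six atoms, a boat.

What is new in the product? C2 is no longer a stereocentre: it keeps its methyl group and furan ring and is doubly bonded to C1, with the methyl group and C7 trans across that double bond. C7 and C4 are now two linked methylene carbons, and C3 is the methylene end of a vinyl group on C4.

Counted from the reactant at its lowest located minimum: electronic energies, gas phase, geometries from B3LYP-D3(BJ)/def2-SVP throughout. The barrier of this step: 33.9 kcal/mol at B3LYP-D3(BJ)/def2-SVP; 45.0 kcal/mol at ωB97M-V/def2-TZVP; the move, +11.1 kcal/mol. Among the 506 steps of its class computed alike the median move is +7.2 kcal/mol; between +5.5 kcal/mol and +9.3 kcal/mol lie eight of ten: this step lies over the upper end of that span. The barrier at B3LYP-D3(BJ)/def2-SVP with the class's median added came within 2.1 kcal/mol of the barrier at ωB97M-V/def2-TZVP in eight of ten or more of these steps: allow for as much on a next step of the class. For this step the sum did not come within the allowance: 41.1 kcal/mol, 3.9 kcal/mol from its barrier at ωB97M-V/def2-TZVP.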